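`CN(C)C(=O)[C:5]1=[CH:4][C@H:7](C)[O:8][C:9](=O)[CH2:6]1`

A dimethylamide group sits on C5 of `CN(C)C(=O)[C:5]1=[CH:4][C@H:7](C)[O:8][C:9](=O)[CH2:6]1`, attached through its carbonyl carbon, and C5 is the ring carbon joined by a double bond to C4. C4 carries one hydrogen and no other group. C7, next to C4, carries a methyl group and one hydrogen, is a stereocentre, and is bonded to the ring oxygen O8. O8 is bonded in turn to C9, the carbon of the ring ester group, which also carries the carbonyl oxygen. C6 is a methylene carbon that links C9 to C5. The ring of the reactant has six members, five of them carbon and one oxygen.

The whole step is drawn as `CN(C)C(=O)[C:5]1=[CH:4][C@H:7](C)[O:8][C:9](=O)[CH2:6]1>>CN(C)C(=O)[C:5](/[CH:4]=[CH:7]\C)=[CH2:6].O=[C:9]=[O:8]`. The C6-C9 bond breaks and the C7-O8 bond breaks, and the ring opens at both places. In the same step, the C6-C5 bond rises to a double bond, the C4-C7 bond rises to a double bond, the O8-C9 bond rises to a double bond, and the C5-C4 bond drops to a single bond. O8, C9 and the carbonyl oxygen leave as carbon dioxide, `O=C=O`.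

The remaining atoms make up the open-chain diene `[CH2:6]=[C:5](/[CH:4]=[CH:7]\C)C(=O)N(C)C`, whose backbone runs C6, C5, C4, C7. The former ring methylene C6 is now the terminal methylene of the diene. The dimethylamide group stays on C5, which is bonded to C6 and C4. C4 still carries its one hydrogen. The methyl group stays on C7, which keeps its hydrogen and has ceased to be a stereocentre. As drawn, the methyl group on C7 and the carbon C5 stand on the same side of the double bond between C4 and C7.

As drawn, this reaction is a retro-hetero-Diels-Alder loss of carbon dioxide from a 3,6-dihydro-2-pyranone to a diene; a card of that class is counted over 55 such reactions that we have computed ourselves, each with a path that joins its two ends; all of them are computed here along the path that forms the new stereogenic double bond in the (Z) form, and start from a 3,6-dihydro-2-pyranone with groups at position 6 and on the double bond. The level is ωB97M-V/def2-TZVP//B3LYP-D3(BJ)/def2-SVP in the gas phase, the energies are electronic, and a barrier counts from the minimum at the reactant end of the path. On the card the middle eight tenths of the barriers run from 42.1 kcal/mol to 50.2 kcal/mol, around a median of 46.4 kcal/mol. The card's test on itself: each member is left out in turn and given the median of the others; the mean absolute error is 2.9 kcal/mol, and 31% of the estimates lie within two kcal/mol. Made without this reaction, the estimate is 46.4 kcal/mol. Calculated, the barrier is 47.4 kcal/mol. This barrier lies inside the span in which eight of ten of the card's barriers lie. The estimate came out 1.0 kcal/mol too low, a miss smaller than the card's mean error of 2.9 kcal/mol. At the saddle point, for C6-C9 the card's middle eight tenths run from 1.72 Å to 1.79 Å, the card's estimate is 1.76 Å, the calculated length 1.74 Å; for C7-O8 the card's middle eight tenths run from 2.19 Å to 2.29 Å, the card's estimate is 2.25 Å, the calculated length 2.29 Å. By how far its bonds have changed, this is a central transition state.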